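The question is which bonds change in `C[C:3](C)([C:9](=O)O)[C:4](C)(N)[CH3:8]>>C[C:3](C)=[C:4](C)N.O=[C:9](O)[CH3:8]`, and what barrier the calculation gives for that change. As drawn, C3 carries two methyl groups and the carboxyl group, whose carbon is C9, and it is bonded to C4. C4 carries an amino group, a methyl group and a second methyl group, C8. The amino group and the carboxyl group therefore stand on neighbouring carbons, and each of these two carbons has four single bonds. This step starts from one molecule, `C[C:4]([CH3:8])(N)[C:3](C)(C)[C:9](=O)O`, and ends in two, `C[C:3](C)=[C:4](C)N` and `[CH3:8][C:9](=O)O`. The steps of its class are taken from two public data sets and computed anew: those in which the same pattern of bonds between the same elements forms, breaks and changes in order. The four reacting atoms C3, C4, C8 and C9 are all carbon, and the nitrogen and oxygen atoms lie outside the list of bonds that change. Two bonds break: C3-C9, which ties the carboxyl group to the carbon skeleton, and C4-C8, which ties the methyl group C8 to the carbon bearing the nitrogen. One bond forms, C8-C9, so the methyl group C8 passes from C4 to the carboxyl carbon and keeps its three hydrogens. No hydrogen changes place anywhere in the drawn reaction. C3-C4, a single bond in the reactant, rises to a double bond, which leaves C3 with its two methyl groups and C4 with its amino group and one methyl group. The new bond C8-C9 makes acetic acid, with C8 as its methyl group. At the saddle point, C3, C4, C8 and C9 form a ring of four atoms. Barriers from the minimum at the reactant end of the path, in electronic energy, in the gas phase, on geometries optimised at B3LYP-D3(BJ)/def2-SVP. 76.7 kcal/mol at M06-2X/def2-TZVP, 76.2 kcal/mol at ωB97M-V/def2-TZVP: this step's barrier moves by -0.5 kcal/mol between the two. That move has a median of +0.6 kcal/mol in its class (413 steps computed alike) and runs from -0.9 kcal/mol to +1.7 kcal/mol in eight of ten: this step lies inside that span. In eight of ten or more of these steps the class's median, added to the barrier at M06-2X/def2-TZVP, gave the barrier at ωB97M-V/def2-TZVP to within 1.5 kcal/mol: on a next step of the class computed alike allow for that much. For this step too the sum came within the allowance: 77.3 kcal/mol, 1.1 kcal/mol from its barrier at ωB97M-V/def2-TZVP; without the median added the miss is 0.5 kcal/mol; this step is itself among the 413 steps counted.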